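`C/[N:5]=[N+:4](\C)[N-:9]C(=O)C(F)(F)F.C[Se][CH:6]=[CH2:8]>>C[Se][C@H:6]1[N:9](C(=O)C(F)(F)F)[N:4](C)[N:5](C)[CH2:8]1`

`C/[N:5]=[N+:4](\C)[N-:9]C(=O)C(F)(F)F.COC[CH:6]=[CH2:8]>>COC[C@H:6]1[N:9](C(=O)C(F)(F)F)[N:4](C)[N:5](C)[CH2:8]1`

One class holds both reactions shown: taken from left to right as drawn, either one is a 1,3-dipolar cycloaddition of an azimine to an alkene.

The one change between the two drawings is the group on C6: a methylseleno group in the methylseleno member, a methoxymethyl group in the methoxymethyl member. On the left-hand side of each reaction stand two separate molecules. One is the same azimine in both: a chain of three nitrogens, N5, N4 and N9, with a methyl group on N5, a methyl group on N4 and a trifluoroacetyl group on N9. N4 carries a formal plus charge and N9 a formal minus charge. The other molecule is the alkene, with its double bond between C6 and C8; C8 is a methylene end. On the right-hand side stands one molecule, built around a saturated ring of five atoms: N9, N4, N5, C8 and C6. That ring has two bonds that the left-hand side lacks, N5-C8 and N9-C6. N5-N4 drops to a single bond, C8-C6 drops to a single bond, and the two formal charges are gone. The changed group sits directly on C6, an atom whose bonds change, on both sides of both reactions. In the methylseleno member, selenium is bonded to C6 and carries a methyl group. In the methoxymethyl member, a methylene carbon is bonded to C6; that carbon carries the oxygen, and the oxygen carries a methyl group.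

Only the medium changes; the reaction energies stay electronic and at B3LYP-D3(BJ)/def2-SVP; both reaction energies are defined alike: the difference between the separate, relaxed molecules of the two sides, with the left-hand side subtracted; two reaction energies within 1.0 kcal/mol of each other are too close to call; otherwise the more negative one is named as the lower; the four numbers rest on the structures optimised in the gas phase. In the gas phase the reaction energy of the methylseleno member is -49.6 kcal/mol and that of the methoxymethyl member -51.5 kcal/mol; the methoxymethyl member's reaction energy is the lower of the two, by 1.9 kcal/mol. The methylseleno member's reaction energy in a conductor-like polarizable continuum model of acetonitrile amounts to -41.3 kcal/mol, the methoxymethyl member's to -43.7 kcal/mol; the methoxymethyl member's reaction energy is the lower of the two, by 2.4 kcal/mol. Subtracting the methylseleno member's reaction energy from the methoxymethyl member's gives the energy of a formal exchange: the methoxymethyl member's reaction forwards, the methylseleno member's backwards. The shifts from the gas phase to the conductor-like model of acetonitrile are +8.3 kcal/mol (the methylseleno member) and +7.8 kcal/mol (the methoxymethyl member): the difference goes from -1.9 kcal/mol to -2.4 kcal/mol, a change of 0.5 kcal/mol. In this class, where 289 pairs of 214 reactions are counted, this change of medium shifts a reaction energy by 6.1 kcal/mol and the difference within a pair by 1.0 kcal/mol, median sizes; in eight pairs out of ten the difference changes by at most 1.7 kcal/mol; a lower member is named in the gas phase in 224 pairs; in the conductor-like model of acetonitrile that member stays lower in 193, gives way in 1, and the call is too close in 30; that count includes this pair. Given a further pair from this class, carry the difference in the gas phase over unchanged; eight times out of ten the difference in the conductor-like model of acetonitrile lies within 1.7 kcal/mol of that; the lower member stays the lower in 193 of 224 pairs that can be ranked; single reaction energies are shifted at least twice as much, 6.1 kcal/mol against 1.0 kcal/mol in the median; the 1.7 kcal/mol reflects how the differences scatter, not how accurate the continuum model is. In this pair the difference changes by 0.5 kcal/mol, within the rule's 1.7 kcal/mol; the ranking is the same both times: the methoxymethyl member lies lower in the gas phase and in the conductor-like model of acetonitrile.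

How often such an estimate holds was counted on some computed cases of the class; for further cases it may hold less often.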